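`CC(C)(C)[C:4](/[CH:9]=[N:3]/C)=[CH:8]/[O:2][C:5](C)=O`

The reactant carries a tert-butyl group on C4, and C4 also holds two one-carbon arms, C8 and C9, each with one hydrogen. C8 is joined to C4 by a double bond and carries O2, and O2 carries the acetyl carbon C5, which has a methyl group and a carbonyl oxygen of its own. C9 is joined to C4 by a single bond and to N3 by a double bond, and N3 bears a methyl group. The reaction as drawn is `CC(C)(C)[C:4](/[CH:9]=[N:3]/C)=[CH:8]/[O:2][C:5](C)=O>>CC(C)(C)/[C:4](=[CH:9]/[N:3](C)[C:5](C)=O)[CH:8]=[O:2]`. As drawn, from left to right, this step is a 1,5-shift of an acyl group from oxygen to nitrogen.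

The reactant is an enol acetate and an imine that share the carbon C4. O2 and N3 stand at the two ends of a chain of five atoms, running O2, C8, C4, C9, N3, and the acetyl group is bonded to the oxygen end. One bond forms and one breaks: N3-C5 is the new bond, and O2-C5 breaks. Along the chain, the double bonds change places. C4-C8 drops to a single bond and C8-O2 rises to a double bond. N3-C9 drops to a single bond and C9-C4 rises to a double bond. No hydrogen changes its atom, and the tert-butyl group stays on C4. The product is new at both ends of the chain: C8 is now an aldehyde carbon, with O2 as its carbonyl oxygen, and N3 is now an amide nitrogen, bearing the acetyl group, its methyl group and C9.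

Both barriers are electronic energies in the gas phase, counted from the reactant at its lowest located minimum, on geometries from B3LYP-D3(BJ)/def2-SVP. At B3LYP-D3(BJ)/def2-SVP this step's barrier is 14.0 kcal/mol, at B3LYP-D3(BJ)/def2-TZVP 14.4 kcal/mol: a move by +0.4 kcal/mol. Its class, 96 steps computed alike, has a median of +1.9 kcal/mol for that change, with eight of ten from +0.8 kcal/mol to +2.5 kcal/mol: this step lies under the lower end of that span. In eight of ten or more of these steps the class's median, added to the barrier at B3LYP-D3(BJ)/def2-SVP, gave the barrier at B3LYP-D3(BJ)/def2-TZVP to within 1.1 kcal/mol: on a next step of the class computed alike allow for that much. For this step the sum is 15.9 kcal/mol and the barrier at B3LYP-D3(BJ)/def2-TZVP 14.4 kcal/mol: 1.5 kcal/mol apart, outside the allowance; taken as it is, the barrier at B3LYP-D3(BJ)/def2-SVP misses that at B3LYP-D3(BJ)/def2-TZVP by 0.4 kcal/mol; this step is one of the 96 steps counted.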